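The acetoxymethyl member: `CC(=O)OC[C:6]1=[CH:1][C@H:3](C)[S:7](=O)(=O)[CH2:4]1>>CC(=O)OC[C:6](/[CH:1]=[CH:3]/C)=[CH2:4].O=[S:7]=O`. The 2-fluorophenyl member: `C[C@H:3]1[CH:1]=[C:6](c2ccccc2F)[CH2:4][S:7]1(=O)=O>>C/[CH:3]=[CH:1]/[C:6](c1ccccc1F)=[CH2:4].O=[S:7]=O`. As drawn, from left to right, either reaction is a cheletropic loss of sulfur dioxide from a 3-sulfolene to a diene.

The single change between the two structures is the group on C6. The acetoxymethyl member carries there a methylene bonded to the oxygen of an acetate ester. The 2-fluorophenyl member carries a benzene ring bonded directly to C6, with a fluorine on the ring carbon next to the point of attachment. Each reactant is a five-membered ring. Going round it, the atoms are C6, C1, C3, S7 and C4. S7 is a sulfur with two oxygens on it, C3 bears a methyl group and one hydrogen, C4 is a ring methylene, and the ring's double bond joins C1 and C6. In both members C3-S7 breaks and C4-S7 breaks, and no bond forms between atoms that were apart. In the same step C3-C1 rises to a double bond, C6-C4 rises to a double bond, and C1-C6 drops to a single bond. The changed group sits on C6, which holds no bond to sulfur. C6 is bonded directly to C4, whose bond to S7 is lost, and it is an end of both C1-C6 and C6-C4. The products are sulfur dioxide, made of S7 and its two oxygens, and a diene with the carbon chain C3, C1, C6, C4. That diene has the methyl group on C3, a trans double bond at C3-C1, a terminal methylene at C4, and the changed group on the inner carbon C6.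

The barriers are given in electronic energy, in the gas phase; for either member a barrier is the height above the reactant at its lowest located minimum; one set of geometries, from B3LYP-D3(BJ)/def2-SVP, serves both levels; a gap is called only where it is larger than 1.0 kcal/mol. For the acetoxymethyl member the barrier at B3LYP-D3(BJ)/def2-SVP is 16.2 kcal/mol, for the 2-fluorophenyl member it is 19.8 kcal/mol; the gap is 3.6 kcal/mol, and the lower barrier is the acetoxymethyl member's. The acetoxymethyl member comes to a barrier of 30.7 kcal/mol at ωB97M-V/def2-TZVP, the 2-fluorophenyl member to one of 32.6 kcal/mol: the two lie 1.9 kcal/mol apart, and the acetoxymethyl member has the lower barrier. The barriers move by +14.5 kcal/mol for the acetoxymethyl member and by +12.8 kcal/mol for the 2-fluorophenyl member between B3LYP-D3(BJ)/def2-SVP and ωB97M-V/def2-TZVP; the 2-fluorophenyl member's barrier less the acetoxymethyl member's makes a gap of +3.6 kcal/mol before the change and of +1.9 kcal/mol after, a move of 1.7 kcal/mol. Over 397 counted pairs, made of 293 reactions of this class, a gap moves by 0.6 kcal/mol in the median where a barrier moves by 13.9 kcal/mol (sizes alone), and by 1.1 kcal/mol or less in eight pairs of ten; the order that is called at B3LYP-D3(BJ)/def2-SVP, in 225 pairs, stands at ωB97M-V/def2-TZVP in 188, is turned round in none and is too close to call in 37; this pair is among those counted. As for a further pair of this class, carry the gap over from B3LYP-D3(BJ)/def2-SVP to ωB97M-V/def2-TZVP unchanged and allow 1.1 kcal/mol, which covers eight cases of ten; a barrier by itself moves by 13.9 kcal/mol in the median, at least twice as far as a gap (0.6 kcal/mol); what is counted is what the change of level does to a pair's gap, not the error of either level. For this pair the gap's move is 1.7 kcal/mol: beyond the 1.1 kcal/mol that covers eight cases of ten; the order of the two holds, with the acetoxymethyl member the lower at B3LYP-D3(BJ)/def2-SVP as at ωB97M-V/def2-TZVP.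

How often such an estimate holds was counted on some computed cases of the class; for further cases it may hold less often.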